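`C[C:7](=[O:8])[O:6][CH2:2][CH2:4]C(F)(F)F>>C[C:7]([OH:8])=[O:6].FC(F)(F)[CH:4]=[CH2:2]`

`C[C:7](=[O:8])[O:6][CH2:2][CH2:4]CCl>>C[C:7]([OH:8])=[O:6].ClC[CH:4]=[CH2:2]`

The two reactions shown share their class: either one, taken from left to right as drawn, is an ester pyrolysis (syn elimination of an acid from a carboxylic or carbonic ester).

What stays the same in both reactions is the acetate end, C7 with O8 and O6, and the two-carbon stretch on O6, C2 and then C4, with H4 on C4. The left-hand side of each reaction is one ester, the right-hand side two molecules: acetic acid and an alkene. The acid is the same for the 3,3,3-trifluoropropyl member and the 3-chloropropyl member; the alkene is not. In both, H4-O8 is the new bond, and H4-C4 and C2-O6 are gone. C4-C2 rises to a double bond, and that is the alkene. O6-C7 rises to a double bond and C7-O8 drops to a single bond. O8 is now the acid's hydroxyl oxygen and O6 its carbonyl oxygen. The one group that changes is the one on C4: a trifluoromethyl group in the 3,3,3-trifluoropropyl member, a chloromethyl group in the 3-chloropropyl member. On the left-hand side this group stands on C4, an atom whose bonds change, next to C2 and two bonds from O6. On the right-hand side it stands on C4 of the alkene. In both groups the halogen is on the carbon bonded to C4: three fluorines in one, one chlorine in the other.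

Structures are not part of the comparison: reactants and products are those optimised at B3LYP-D3(BJ)/def2-SVP for both levels; a reaction energy is, for both members, the difference between the separate, relaxed molecules of the two sides, left-hand side subtracted from right-hand side; gas phase and electronic energy are common to the four reaction energies; a difference of 1.0 kcal/mol or less is too close to call; above that, the lower reaction energy is the more negative or less positive one.

At M06-2X/def2-TZVP the 3,3,3-trifluoropropyl member shows a reaction energy of 20.8 kcal/mol, the 3-chloropropyl member one of 19.5 kcal/mol; the two differ by 1.3 kcal/mol, with the 3-chloropropyl member the lower.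

Taken at ωB97M-V/def2-TZVP, the reaction energy is 20.1 kcal/mol in the 3,3,3-trifluoropropyl member's case and 18.9 kcal/mol in the 3-chloropropyl member's; the 3-chloropropyl member's reaction energy is the lower of the two, by 1.2 kcal/mol.

The difference, the 3-chloropropyl member's reaction energy less the 3,3,3-trifluoropropyl member's, is itself a reaction energy: that of a formal exchange, the 3-chloropropyl member's reaction run forwards and the 3,3,3-trifluoropropyl member's run backwards.

On going from M06-2X/def2-TZVP to ωB97M-V/def2-TZVP the reaction energy of the 3,3,3-trifluoropropyl member shifts by -0.7 kcal/mol, the one of the 3-chloropropyl member by -0.6 kcal/mol; with its sign, the difference is -1.3 kcal/mol before and -1.2 kcal/mol after the change, 0.1 kcal/mol apart.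

For 153 pairs from 163 reactions of the class, by size, reaction energies shift by 0.3 kcal/mol in the median and differences change by 0.2 kcal/mol; eight in ten differences change by no more than 0.6 kcal/mol; a lower member can be named at M06-2X/def2-TZVP in 79 pairs: at ωB97M-V/def2-TZVP the same member is lower in 71, the other in none, and the call is too close in 8; this pair is part of that count.

For a pair of the class that was not counted, the difference at ωB97M-V/def2-TZVP can be put equal to the one at M06-2X/def2-TZVP, a rule that is off by 0.6 kcal/mol or less eight times out of ten; the ranking is kept in 71 of 79 ranked pairs; one reaction energy alone shifts by 0.3 kcal/mol in the median, more than the 0.2 kcal/mol of a difference but short of double; whether either level is right in itself, these counts do not say.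

This pair: a change of 0.1 kcal/mol in the difference, within the 0.6 kcal/mol that covers eight pairs in ten; and the 3-chloropropyl member keeps the lower reaction energy from M06-2X/def2-TZVP to ωB97M-V/def2-TZVP.

How often such an estimate holds was counted on some computed cases of the class; for further cases it may hold less often.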